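`CC/[CH:1]=[N+:5](/C)[CH2-:7].CO/[CH:2]=[CH:9]/C`

The ring in which the bonds change has five atoms: C1, N5, C7, C2 and C9, in that order round the ring and back to C1. Three of them come from one partner and two from the other, and the step as drawn is `CC/[CH:1]=[N+:5](/C)[CH2-:7].CO/[CH:2]=[CH:9]/C>>CC[C@H:1]1[N:5](C)[CH2:7][C@@H:2](OC)[C@@H:9]1C`. The step drawn here, read from left to right, is a 1,3-dipolar cycloaddition of an azomethine ylide to an alkene.

On the left stands the azomethine ylide. Its chain of three atoms runs C1, N5, C7. C1 carries an ethyl group and a hydrogen and is drawn with a double bond to N5; N5 carries a methyl group and the positive charge; C7 is a methylene end with the negative charge. The alkene brings two ring atoms, joined by a double bond: C2 carries the methoxy group and C9 the methyl group.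

On the right stands a neutral ring with one nitrogen. In it C1 still carries the ethyl group, C2 the methoxy group, C9 the methyl group and N5 its methyl group, while C7 is a ring methylene between N5 and C2. C1, C2 and C9 are drawn as stereocentres.

Two bonds form, C1-C9 and C7-C2. C1-N5 drops to a single bond, and so does C9-C2. The transition state is endo, the reference group being the methyl group on C9.

Numbers enter from here on. The level is B3LYP-D3(BJ)/def2-SVP in the gas phase, the energies are given in electronic energy and a barrier is counted from the complex of the two partners, unless something else is named. By bond order is meant the Wiberg bond order in the IAO basis, by charge the IAO charge.

Two pairs of atoms carry the new bonds, C1 with C9 and C7 with C2. How far apart do they stand, and where is the energy, near the start of the stretch in which the bonds change? At 2% of the stretch of the path in which the bonds change, the electronic energy at B3LYP-D3(BJ)/def2-SVP in the gas phase is 2.4 kcal/mol above the complex of the two partners, with C1-C9 at 2.75 Å (bond order 0.07), C7-C2 at 2.87 Å (0.07).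

Where does the transition state lie on the way? The transition state lies at 33% of the stretch of the path in which the bonds change.

How high is it? The calculation gives a barrier of 6.1 kcal/mol in electronic energy above the complex of the two partners at B3LYP-D3(BJ)/def2-SVP in the gas phase. Beside it stands a barrier of 8.0 kcal/mol in electronic energy above the complex of the two partners at ωB97M-V/def2-TZVP//B3LYP-D3(BJ)/def2-SVP in the gas phase.

How far have the bond changes come at that point? Judged by how far the bond changes have come at the transition state, 26% on average (under 40% early, over 60% late), the transition state is early; the per cent of the stretch says where it lies on the way, which is another measure. The path runs in one stage.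

The bonds to look at now are C1-C9 and C7-C2, which close the ring. What lengths and bond orders do the two have close to the far side of the stretch? At 98% of the stretch of the path in which the bonds change, the electronic energy at B3LYP-D3(BJ)/def2-SVP in the gas phase is 44.5 kcal/mol below the complex of the two partners, with C1-C9 at 1.62 Å (bond order 0.94), C7-C2 at 1.72 Å (0.90). The point at 98% of that stretch is not the path's end: its energy stands 13.4 kcal/mol above the minimum at the product end of the path. The step as a whole has a reaction energy that comes to -57.9 kcal/mol in electronic energy between the minima at the two ends of the path at B3LYP-D3(BJ)/def2-SVP in the gas phase.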